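Let me begin with what the forecaster had on the desk and what it lacked. It saw the open chain `N/[N:3]=[CH:2]\[C:4](N)=[CH:1]\O`, the ring `N[N:3]1[CH:2]=[C:4](N)[CH:1]1O`, the list of bonds that change, and the method to be used. It saw no energy, no distance and no bond order.

Read the drawings with me. In the chain N3 is double bonded to C2, C2 is single bonded to C4, and C4 is double bonded to C1. C1 bears the hydroxyl group, C4 an amino group, N3 another amino group. What has to happen? C1-N3 forms, and that closes a four-membered ring. Inside the chain C4-C1 drops to a single bond, C4-C2 rises to a double bond, and C2-N3 drops to a single bond.

How did the forecaster get from there to its guesses? The forecaster pictured a thermal ring closure of four electrons in which the two ends would have to twist before they could meet. It reasoned that the chain would give up its extended conjugation and that a small ring with a double bond inside would be costly. The forecaster judged that the three donor groups would ease the twist slightly, and it thought that they would leave the cost of closure in charge. It therefore expected a barrier like that of a diene closing to a cyclobutene. The forecaster assumed an energetically unfavourable step, so it expected a transition state resembling the ring, with the twist largely done. For the forming bond it guessed a distance somewhat under the all-carbon case, because it thought of nitrogen as the smaller atom.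

Now to the computed structure, geometry at the start. At the saddle point the reacting atoms form a ring of four atoms, and you find C1-N3 at 2.17 Å at the transition state. On that distance, the forecast of 2.05 Å for C1-N3 was 0.12 Å too short, which counts as a hit. For scale, the finished ring has C1-N3 at 1.54 Å at the product end of the path.

How far along are the bonds? A word on definitions: the charges are IAO charges and the bond orders are of Wiberg's kind, in the IAO basis, at B3LYP-D3(BJ)/def2-SVP. The new link appears as C1-N3 with a bond order of 0.47 at the transition state, and C1-N3 stands at 49% of its change in bond order. The chain shows C4-C1 with a bond order of 1.21, C4-C2 with a bond order of 1.52 and C2-N3 with a bond order of 1.26. As for the course of the path, along the path the bonds change in one stage. Where does that place the saddle point? The blind forecast that the transition state would be late does not hold: the saddle point is central.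

Finally the energies, and you need the convention: what follows is electronic energy at M06-2X/def2-TZVP on geometries from B3LYP-D3(BJ)/def2-SVP in the gas phase wherever nothing else is named, with each barrier counted from the minimum at the reactant end of the path. Between chain and ring the calculation finds a reaction energy in electronic energy between the minima at the two ends of the path at M06-2X/def2-TZVP//B3LYP-D3(BJ)/def2-SVP in the gas phase that comes to 18.5 kcal/mol. How high is the climb? The closure has a barrier of 57.1 kcal/mol in electronic energy above the minimum at the reactant end of the path at M06-2X/def2-TZVP//B3LYP-D3(BJ)/def2-SVP in the gas phase. The blind forecast of 42.0 kcal/mol for the barrier in electronic energy above the minimum at the reactant end of the path at M06-2X/def2-TZVP//B3LYP-D3(BJ)/def2-SVP in the gas phase was 15.1 kcal/mol too low.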